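I start with the drawing, atom by atom. The step is `CCC[C@:4]1(c2ccccc2)[CH2:9][C:5](=O)[O:8]1>>CCC[C:4](c1ccccc1)=[O:8].O=[C:5]=[CH2:9]`. I take the left side. C4 has four neighbours: a propyl chain, a phenyl ring, O8 and C9. C4 is also a stereocentre as drawn. C9 is a methylene group, and it links C4 to C5. C5 is a carbonyl carbon, with a double bond to an oxygen outside the ring and a single bond to O8. O8 is the ring oxygen, and it bridges C5 and C4. The ring in the reactant has four atoms. One of them is oxygen and three are carbon. The labels C4, C9, C5 and O8 go round that ring in this order.

Now the right side. One molecule has become two. The propyl chain and the phenyl ring stay on C4, and C4 now has a double bond to O8. C5 keeps its outer oxygen and has a double bond to C9. Nothing links C4 to C9 here, and nothing links O8 to C5. The two fragments share no bond.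

Reading both sides, I get the bonds. C9-C4 breaks. O8-C5 breaks. C4-O8 rises to a double bond. C9-C5 rises to a double bond. That is my list, and I stick to it.

The step drawn here, read from left to right, is a [2+2] cycloreversion of a beta-lactone to a ketene and a carbonyl compound.

I follow the path now, from the reactant end. What follows is electronic energy at B3LYP-D3(BJ)/def2-SVP in the gas phase wherever nothing else is named, with each barrier counted from the minimum at the reactant end of the path. Bond orders are Wiberg bond orders in the IAO basis.

I look at C9-C4 and O8-C5. 24% into the stretch of the path in which the bonds change, the electronic energy at B3LYP-D3(BJ)/def2-SVP in the gas phase stands at 33.3 kcal/mol above the minimum at the reactant end of the path; C9-C4 is 1.97 Å long (bond order 0.76), O8-C5 is 1.42 Å long (0.91).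

Where does the transition state lie? The transition state comes at 58% of the stretch of the path in which the bonds change. Judged by how far the bond changes have come, the transition state is central.

How high is that point? The calculation gives a barrier in electronic energy above the minimum at the reactant end of the path at B3LYP-D3(BJ)/def2-SVP in the gas phase that comes to 47.0 kcal/mol. Beside it stands a barrier in electronic energy above the minimum at the reactant end of the path at ωB97M-V/def2-TZVP//B3LYP-D3(BJ)/def2-SVP in the gas phase that comes to 53.7 kcal/mol. The path has a single stage.

I return to C9-C4 and O8-C5. 96% into the stretch of the path in which the bonds change, the electronic energy at B3LYP-D3(BJ)/def2-SVP in the gas phase stands at 34.1 kcal/mol above the minimum at the reactant end of the path; C9-C4 is 2.74 Å long (bond order 0.02), O8-C5 is 2.14 Å long (0.11). At 96% of that stretch the path is not yet at its end: the energy there lies 13.9 kcal/mol above the minimum at the product end of the path. The step has a reaction energy in electronic energy between the minima at the two ends of the path at B3LYP-D3(BJ)/def2-SVP in the gas phase that comes to 20.2 kcal/mol.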